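A carboxylic acid group on a methylene carbon and a hydroxyl group on an alkene carbon are the groups at the reacting atoms of `O=[C:6](O)[CH2:2][NH:8]/[CH:7]=[CH:4]/O>>O=[C:6](O)[C@@H:4](O)/[CH:7]=[NH+:8]/[CH2-:2]`.

Sorted by what happens to the bonds, this step stands with steps that start from one molecule, from a public data set, recomputed alike, in which likewise a carbon-carbon bond forms, a carbon-carbon bond breaks, a carbon-nitrogen single bond becomes a double bond and a carbon-carbon double bond becomes a single bond. For the class it counts which bonds change and which of them share an atom, nothing else in the molecule; no member has more than 9 non-hydrogen atoms.

The reactant is an open chain that carries no formal charge. C6 is the carbon of the carboxylic acid group and is bonded to the methylene carbon C2. C2 is bonded to the amine nitrogen N8, which bears one hydrogen and the alkene carbon C7. C7 is doubly bonded to C4, and C4 carries the hydroxyl group and one hydrogen. C6 and C4 are linked in the reactant only through C2, N8 and C7. In the step, C6-C4 forms and C2-C6 breaks, and the carboxylic acid group passes from C2 to C4. C4-C7 drops to a single bond. The product has C4 as a stereocentre bearing the carboxylic acid group, the hydroxyl group and one hydrogen. N8 now has a double bond to C7 and a positive formal charge, and C2 is a methylene end with a negative formal charge.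

Barriers from the minimum at the reactant end of the path, in electronic energy, in the gas phase, on geometries optimised at B3LYP-D3(BJ)/def2-SVP. Between B3LYP-D3(BJ)/def2-SVP and ωB97M-V/def2-TZVP this step's barrier moves by +5.5 kcal/mol: from 76.0 kcal/mol to 81.5 kcal/mol. That move has a median of +5.1 kcal/mol in its class (38 steps computed alike) and runs from +2.8 kcal/mol to +7.4 kcal/mol in eight of ten: this step lies inside that span. The barrier at ωB97M-V/def2-TZVP of a next step computed alike is estimated by its barrier at B3LYP-D3(BJ)/def2-SVP with the class's median added, give or take 2.3 kcal/mol: the sum lay that near in eight of ten or more of the steps counted. Two distances for this step: 5.5 kcal/mol between its barriers at B3LYP-D3(BJ)/def2-SVP and at ωB97M-V/def2-TZVP as they stand, 0.4 kcal/mol once the median is added (81.1 kcal/mol): the latter is within the allowance. The 38 steps counted include this step.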